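`CCC[C@H:9](C(C)C)[C:1](=O)[N:7]=[N+:3]=[N-:5]`

Three bonds have to be made or broken here, C9-N7, C9-C1 and N7-N3, and you can find all three in the drawn reaction: `CCC[C@H:9](C(C)C)[C:1](=O)[N:7]=[N+:3]=[N-:5]>>CCC[C@H:9](C(C)C)[N:7]=[C:1]=O.[N:3]#[N:5]`. The step drawn here, read from left to right, is a Curtius rearrangement. What stands on the left? One molecule, the acyl azide `CCC[C@H:9](C(C)C)[C:1](=O)[N:7]=[N+:3]=[N-:5]`, in which the carbonyl carbon C1 carries a chain of three nitrogens, N7, N3 and N5. Formal charges sit on that chain: plus on N3, minus on N5. What stands on the right? Two molecules: the isocyanate `CCC[C@H:9](C(C)C)[N:7]=[C:1]=O` and dinitrogen `[N:3]#[N:5]`. Now take the bonds one at a time. C9-C1 breaks, and C9 is the stereocentre that bears a hydrogen, a propyl chain and an isopropyl group. C9-N7 forms, which puts nitrogen on that carbon where carbon stood on the left, and the drawing gives C9 the same handedness on both sides. N7-N3 breaks, and the chain of nitrogens comes apart: N7 belongs to the isocyanate, while N3 and N5 make up a molecule of their own. C1-N7, drawn single in the azide, rises to a double bond, and C1 stands between N7 and its oxygen with a double bond to each. N3-N5, drawn double on the left, is drawn triple on the right. Neither product carries a formal charge. A single level serves throughout, B3LYP-D3(BJ)/def2-SVP in the gas phase, for geometries and harmonic frequencies too; in this class one molecule becomes two; both reaction energies are taken between the separate, relaxed molecules of the two sides, the reactant side's energy being taken off the product side's; each species counts as an ideal gas at 1 atm, 298.15 K. A correction of -12.7 kcal/mol leads from this step's reaction energy of -45.7 kcal/mol in electronic energy to -58.4 kcal/mol in free energy. The entropy term alone comes to -11.1 kcal/mol: two molecules move and turn freely where one did, and what was vibration is now free motion; beside the entropy term stands -1.6 kcal/mol of zero-point energy and thermal enthalpy. Taking every class together, over 8,144 computed steps in which one molecule becomes two, none larger than 24 non-hydrogen atoms, the middle one of the corrections is -15.1 kcal/mol; four in five stay between -17.1 kcal/mol and -13.3 kcal/mol; a step of an unknown class can go by this: take 15.1 kcal/mol off its electronic reaction energy, give or take 2.0 kcal/mol. The margin is too narrow for some kinds of splitting, though, which take off about 18 kcal/mol. -12.7 kcal/mol is the median correction of 224 counted steps of this one class; four in five of them lie from -13.3 kcal/mol to -12.0 kcal/mol; this step's own correction lies inside that range. The finer rule puts the reaction energy in free energy of a further step of the class at its electronic reaction energy less 12.7 kcal/mol, margin 0.7 kcal/mol, that range's farthest reach from its median; the margins told here describe the correction's spread, not the reaction energy's accuracy. This step by the coarser rule: -60.8 kcal/mol, against -58.4 kcal/mol from the calculation, a gap of 2.4 kcal/mol, outside that rule's margin of 2.0 kcal/mol. With the class's median, -45.7 kcal/mol less 12.7 kcal/mol, the estimate for this step, -58.4 kcal/mol, meets the computed value to the tenth; on this step the class's rule is the closer of the two. With the geometries unchanged, a better level, ωB97M-V/def2-TZVP, gives this step an electronic reaction energy of -54.2 kcal/mol.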